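Groups on the reacting atoms, as drawn in `c1c(c2cc(ccc2[nH]1)Cl)[C@H]1CC[C@@H](C1)[N:5](C)C.C[CH2:6][Br:4]>>c1(c[nH]c2ccc(Cl)cc21)[C@H]1CC[C@H]([N+:5]([CH2:6]C)(C)C)C1.[Br-:4]`: N5 carries two methyl groups and a carbon of a cyclopentane ring, and C6 carries a methyl group and Br4. Another carbon of that ring bears a chloroindole. The amine partner is the substrate; the other partner is the bromoethane. N5-C6 forms and C6-Br4 breaks. In the product N5 bears four carbon groups and a positive formal charge, and Br4 is a bromide ion.

The drawing shows a displacement of halide from an alkyl halide by a tertiary amine.

What should the structures alone suggest? The forecaster reasoned that charge would separate across the step and that only the attraction within the forming ion pair and the polarisability of the large substrate would offset it. It expected N5 to be a good nucleophile. The forecaster argued that the methyl group on C6 would add to the barrier. It judged that bromide would be a good leaving group with a weak bond to carbon, and that this would offset some of the cost. It reasoned that the transition state would need considerable ionic character, so it should lie late. It expected C6-Br4 to be stretched well past its normal length. It expected N5-C6 to be fairly short there but clearly longer than a finished bond.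

Now the geometry. For reference, the computation yields C6-Br4 measuring 1.96 Å at the start of the path and an N5-C6 distance of 1.52 Å in the path's last minimum. The saddle point shows 1.99 Å for N5-C6 and 2.53 Å for C6-Br4 in the transition state. Concerning the forming bond, the guess of 2.08 Å for N5-C6 turned out 0.09 Å too long. The forecast of 2.50 Å for C6-Br4 turned out 0.03 Å too short. The optimised structure has N5-C6-Br4 at 161° at the transition state.

How far has each bond changed? Charges and Wiberg bond orders come from GFN2-xTB. The saddle point carries a bond order of 0.36 for N5-C6 at the saddle and a bond order of 0.52 for C6-Br4.

Which partner gives electrons? The substrate has given up charge at the transition state, and the bromoethane has taken up charge at the transition state.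

Last question: how high is the climb?

The neural network potential OrbMol v2 provided both energies and geometries.

Counting starts at the separated molecules, in gas-phase electronic energy, if nothing else is said. The computation yields a 23.0 kcal/mol barrier for this step. The blind forecast of 18.0 kcal/mol for the barrier lay 5.0 kcal/mol too low. The path began from one initial conformer. The potential was fitted to ωB97M-V with def2-TZVPD.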